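Look first at what sits on the reacting atoms in `COc1ccccc1[C:3]#[N+:9][N-:8]/[CH:4]=[CH:5]/C>>COc1ccccc1[C:3]1=[N:9][N:8]=[CH:4][C@H:5]1C`. C3 carries the aryl ring, with its methoxy group on the ring carbon next door, and it is triple-bonded to N9, which bears the plus charge. N8 bears the minus charge and links N9 to the vinyl unit. C4 carries only a hydrogen, and C5, at the end of the chain, carries a methyl group. The product is a five-membered ring with the aryl ring on C3 and the methyl group on C5.

The new bond is C3-C5. C4-C5 drops to a single bond, N8-C4 rises to a double bond, and C3-N9 drops from a triple to a double bond. As drawn, from left to right, this step is a 1,5-electrocyclisation of an N-vinyl nitrile imine.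

Before I quote a barrier for this ring closure, I want to know which number I am quoting. How high is the climb to the saddle point? How far does that figure move when the same geometries go to other levels? And where does the step end?

The level is ωB97M-V/def2-TZVP//B3LYP-D3(BJ)/def2-SVP in the gas phase, the energies are given in electronic energy and a barrier is counted from the minimum at the reactant end of the path, unless something else is named. The climb to the saddle point is a barrier that comes to 14.8 kcal/mol above the minimum at the reactant end of the path, in electronic energy at ωB97M-V/def2-TZVP//B3LYP-D3(BJ)/def2-SVP in the gas phase.

Now the same structures with other methods side by side: the barrier in electronic energy above the minimum at the reactant end of the path in the gas phase, always with the saddle point and the minima on both sides as optimised at B3LYP-D3(BJ)/def2-SVP, comes to 18.8 kcal/mol at B3LYP-D3(BJ)/def2-SVP, 18.1 kcal/mol at B3LYP/6-31G(d), 16.5 kcal/mol at ωB97X-D/6-311+G(d,p), 17.5 kcal/mol at ωB97X-D/def2-TZVP and 14.8 kcal/mol at ωB97M-V/def2-TZVP. Each of these can be set against the level of the geometry, one pair at a time. For the first pair, from B3LYP-D3(BJ)/def2-SVP to B3LYP/6-31G(d)//B3LYP-D3(BJ)/def2-SVP the barrier, counted from the minimum at the reactant end of the path, moves by 0.7 kcal/mol: the two values count as about the same; both barriers are in electronic energy in the gas phase. For the next pair, from B3LYP-D3(BJ)/def2-SVP to ωB97X-D/6-311+G(d,p)//B3LYP-D3(BJ)/def2-SVP the barrier, counted from the minimum at the reactant end of the path, falls by 2.3 kcal/mol; both barriers are in electronic energy in the gas phase. For the third pair, from B3LYP-D3(BJ)/def2-SVP to ωB97X-D/def2-TZVP//B3LYP-D3(BJ)/def2-SVP the barrier, counted from the minimum at the reactant end of the path, falls by 1.3 kcal/mol; both barriers are in electronic energy in the gas phase.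

That leaves the destination, the closed ring. The step shows a reaction energy of -30.3 kcal/mol between the minima at the two ends of the path, in electronic energy at B3LYP-D3(BJ)/def2-SVP in the gas phase. The ring closure has a reaction energy of -43.8 kcal/mol between the minima at the two ends of the path, in electronic energy at ωB97M-V/def2-TZVP//B3LYP-D3(BJ)/def2-SVP in the gas phase.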